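Question: for the rearrangement of `[CH2:3]=[C:4](OC)[O:6][CH2:2][C:5](=[CH2:8])C(C)(C)C` to `C=C(CCC(=O)OC)C(C)(C)C`, which bonds change, and how high is the barrier at each of the levels applied to the optimised structures?

Answer. One bond has to be made and one has to be broken: C3-C8 forms and O6-C2 breaks. Read with its labels, the reactant is `CO[C:4](=[CH2:3])[O:6][CH2:2][C:5](C(C)(C)C)=[CH2:8]`. C3 is a terminal methylene carbon, doubly bonded to C4. C4 carries the methoxy group and the oxygen O6. O6 is bound to the methylene carbon C2, C2 to C5, and C5 carries the tert-butyl group and the second terminal methylene carbon, C8. The chain C3, C4, O6, C2, C5, C8 therefore has a methylene carbon at each end.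

The four bonds between the ends change along with these two. C3-C4 drops to a single bond and C4-O6 rises to a double bond, so that C4 becomes the carbonyl carbon of a methyl ester. C5-C8 drops to a single bond and C2-C5 rises to a double bond, so that C2 becomes the new terminal methylene carbon next to the tert-butyl group. The product with labels is `CO[C:4]([CH2:3][CH2:8][C:5](C(C)(C)C)=[CH2:2])=[O:6]`.

At the saddle point the reacting atoms form a ring of six atoms, in a chair shape. The saddle point and the minima on both sides were optimised at B3LYP-D3(BJ)/def2-SVP in the gas phase; every other level is a single point on those geometries.

Two things are open. What does going from the geometry's own level to each of the other two levels do to the barrier? And how high is the barrier at each of them?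

The convention comes before any number: energies are given in electronic energy at B3LYP-D3(BJ)/def2-SVP in the gas phase, unless something else is named, and a barrier is counted from the reactant at its lowest located minimum.

The shifts are taken in turn, beginning with the level that keeps the same family of method. Here, in electronic energy in the gas phase, the change from B3LYP-D3(BJ)/def2-SVP to B3LYP/6-31G(d)//B3LYP-D3(BJ)/def2-SVP moves the barrier, counted from the reactant at its lowest located minimum, by 0.4 kcal/mol, which counts as about the same. For the remaining level, in electronic energy in the gas phase, the change from B3LYP-D3(BJ)/def2-SVP to M06-2X/def2-TZVP//B3LYP-D3(BJ)/def2-SVP raises the barrier, counted from the reactant at its lowest located minimum, by 6.0 kcal/mol.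

Now the barriers themselves, in the same order of levels: on the geometries optimised at B3LYP-D3(BJ)/def2-SVP, the saddle point's and those of the minima on both sides, the barrier in electronic energy above the reactant at its lowest located minimum in the gas phase comes to 20.7 kcal/mol at B3LYP-D3(BJ)/def2-SVP, 20.2 kcal/mol at B3LYP/6-31G(d) and 26.7 kcal/mol at M06-2X/def2-TZVP.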